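`C=[CH:5][CH3:2].C#C[C:1](C)=[CH2:7]`

Two bonds have to be made, H2-C7 and C1-H5, and two have to be broken, C2-H2 and C5-H5. The hydrogen atoms H2 and H5 sit on neighbouring carbon atoms of `C=[CH:5][CH3:2]`: H2 on the methyl carbon C2, H5 on the vinylic carbon C5. The partner `C#C[C:1](C)=[CH2:7]` offers them the two ends of its double bond, the methylene carbon C7 and the carbon C1 that bears the methyl and the ethynyl group. As both hydrogen atoms leave, C2-C5 rises to a double bond, which gives `C=[C:5]=[CH2:2]`, with C5 as the middle atom of two adjoining double bonds. On the other side C1-C7 drops to a single bond, and `C#C[CH:1](C)[CH3:7]` results, its triple bond untouched. At the saddle point the reacting atoms C1, C7, H2, C2, C5 and H5 form a ring of six atoms. This saddle point and the minima on both sides were optimised at B3LYP-D3(BJ)/def2-SVP; each of the two other levels is a single point on those structures.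

How high is the barrier of such a double hydrogen transfer, and by how much does the number depend on the level that is named with it? For the energies one convention applies: what follows is electronic energy at B3LYP-D3(BJ)/def2-SVP in the gas phase wherever nothing else is named, with each barrier counted from the separated molecules. The shifts come before the barriers themselves. With the same basis set, going from B3LYP-D3(BJ)/def2-SVP to B3LYP/def2-SVP//B3LYP-D3(BJ)/def2-SVP, in electronic energy in the gas phase, raises the barrier, counted from the separated molecules, by 5.9 kcal/mol. For the third level, going from B3LYP-D3(BJ)/def2-SVP to M06-2X/def2-TZVP//B3LYP-D3(BJ)/def2-SVP, in electronic energy in the gas phase, raises the barrier, counted from the separated molecules, by 9.0 kcal/mol.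

The barriers are then taken in the same order of levels. At the geometry's own level the calculation finds a barrier in electronic energy above the separated molecules at B3LYP-D3(BJ)/def2-SVP in the gas phase that comes to 51.7 kcal/mol. The first single point yields a barrier in electronic energy above the separated molecules at B3LYP/def2-SVP//B3LYP-D3(BJ)/def2-SVP in the gas phase that comes to 57.6 kcal/mol. The second single point yields a barrier in electronic energy above the separated molecules at M06-2X/def2-TZVP//B3LYP-D3(BJ)/def2-SVP in the gas phase that comes to 60.7 kcal/mol.

What does the exchange of the two hydrogen atoms cost between the separate molecules of the two sides? The optimised structures have a 13.8 kcal/mol reaction energy in electronic energy between the separate, relaxed molecules of the two sides at B3LYP-D3(BJ)/def2-SVP in the gas phase. Next stands a 13.9 kcal/mol reaction energy in electronic energy between the separate, relaxed molecules of the two sides at B3LYP/def2-SVP//B3LYP-D3(BJ)/def2-SVP in the gas phase. The third entry is an 11.7 kcal/mol reaction energy in electronic energy between the separate, relaxed molecules of the two sides at M06-2X/def2-TZVP//B3LYP-D3(BJ)/def2-SVP in the gas phase.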